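I start with what is drawn: `CO[C:3](=[CH2:4])[O:7][CH2:8]/[CH:6]=[CH:5]/C(C)C`. C3 carries a methoxy group and O7, and it has a double bond to the methylene end C4. O7 links C3 to C8. C8 is a methylene carbon joined to C6. C6 has a trans double bond to C5, and C5 bears an isopropyl group. So two groups stand on the reacting chain: the methoxy group on C3 and the isopropyl group on C5.

Now the change: `CO[C:3](=[CH2:4])[O:7][CH2:8]/[CH:6]=[CH:5]/C(C)C>>CO[C:3]([CH2:4][C@H:5](C(C)C)[CH:6]=[CH2:8])=[O:7]`. C4-C5 is the new bond. O7-C8 breaks. C3-O7 rises to a double bond, and C8-C6 rises to a double bond. C4-C3 drops to a single bond, and so does C6-C5. The product `C=C[C@H](CC(=O)OC)C(C)C` is a methyl ester with a terminal alkene.

Where is the fork? The same bonds change on both paths. The six reacting atoms form a ring at the transition state, and that ring is a chair on one path and a boat on the other. I call them the chair path and the boat path.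

What should the shape do? The forecaster reasoned that the chair would keep the six atoms staggered, with little eclipsing. The forecaster argued that the boat would bring eclipsing and a flagpole-type interaction across the ring. The forecaster pictured the isopropyl group in an equatorial-like position in the chair. The forecaster thought that this group would suffer in the boat. The forecaster judged that the methoxy group would be too remote to change the ordering. The forecaster expected that the chair path would have the lower barrier. The forecaster judged that the chair would lie clearly below the boat, and that the isopropyl group would enlarge the gap somewhat.

For the energies, barriers are counted from the reactant at its lowest located minimum; unless something else is named they are given in electronic energy, in the gas phase, at ωB97M-V/def2-TZVP//B3LYP-D3(BJ)/def2-SVP. The blind forecast that the chair path would have the lower barrier holds: the barrier in electronic energy above the reactant at its lowest located minimum at ωB97M-V/def2-TZVP//B3LYP-D3(BJ)/def2-SVP in the gas phase on the chair path, 24.1 kcal/mol, is lower than that on the boat path, 25.2 kcal/mol. As for the size of the gap, the blind forecast of 5.0 kcal/mol for the gap by which the chair path would lie below the other, both barriers taken in electronic energy above the reactant at its lowest located minimum at ωB97M-V/def2-TZVP//B3LYP-D3(BJ)/def2-SVP in the gas phase, came out 3.9 kcal/mol too large. I write down the difference itself: the barrier in electronic energy above the reactant at its lowest located minimum at ωB97M-V/def2-TZVP//B3LYP-D3(BJ)/def2-SVP in the gas phase of the boat path lies 1.1 kcal/mol above that of the chair path. The chair path is favoured over the boat path, of the paths computed.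

What sets the two transition states apart? I look at the bonds. Charges are IAO charges and bond orders are Wiberg bond orders in the IAO basis, at B3LYP-D3(BJ)/def2-SVP. Where do the saddle points stand along each path? The transition state is early in both paths. Which bond has moved on in the chair? At the chair transition state, O7-C8 is further along than C4-C5. The boat next: O7-C8 is further along than C4-C5 at the boat transition state. I now put the two saddle points side by side: the synchronicity at the chair transition state, 0.68, is larger than that at the boat transition state, 0.62. The remaining measures I take in one pass: the two paths are about the same in the mean share of their change in bond order that the two forming and breaking bonds have made, the charge on C4, the charge on O7, the charge on C8 and the charge on C5, all at the transition state.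

Now the product side. The reaction energy in electronic energy between the separate, relaxed molecules of the two sides at ωB97M-V/def2-TZVP//B3LYP-D3(BJ)/def2-SVP in the gas phase on the chair path, -35.5 kcal/mol, and that on the boat path, -35.5 kcal/mol, are about the same.

One more look at the two barriers. The barrier in electronic energy above the reactant at its lowest located minimum at B3LYP-D3(BJ)/def2-SVP in the gas phase on the chair path, 19.2 kcal/mol, and that on the boat path, 19.5 kcal/mol, are about the same.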